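Look at the reaction as drawn: `O=C1CC[N+:1](=[CH2:8])[N-:6]1.CS[C:3]#[CH:5]>>CS[C:3]1=[CH:5][N:6]2C(=O)CC[N:1]2[CH2:8]1`.

What stands on the reacting atoms? In the ring molecule, N1 carries the formal positive charge and a double bond to C8, a methylene end. N6 carries the formal negative charge; it is bonded to N1 and to the carbonyl carbon of the ring. That ring has five members. In the alkyne, C3 bears the methylthio group and C5 bears a hydrogen. Which atoms meet? Two bonds form, C8-C3 and N6-C5. C8-N1 drops to a single bond, and C3-C5 drops to a double bond. The drawn product holds two five-membered rings that share a nitrogen-nitrogen bond.

As drawn, from left to right, this step is a 1,3-dipolar cycloaddition of an azomethine imine to an alkyne.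

The saddle point and the minima on both sides were optimised at B3LYP-D3(BJ)/def2-SVP, in the gas phase. Every other level here is a single point on those geometries. So what do you want to know? How high is the barrier, how far does the number differ from level to level, and what does the whole step come to in energy? Before any figure, the convention: unless something else is named, barriers are counted from the separated molecules and given in electronic energy, in the gas phase, at B3LYP-D3(BJ)/def2-SVP.

Take the shifts before the barriers. Begin with the level whose name carries the same functional: from B3LYP-D3(BJ)/def2-SVP to B3LYP/6-31G(d)//B3LYP-D3(BJ)/def2-SVP the barrier, counted from the separated molecules, rises by 6.7 kcal/mol (this shift includes the effect of dropping the dispersion correction); both barriers are in electronic energy in the gas phase. Now change the functional and keep the basis set: from B3LYP-D3(BJ)/def2-SVP to PBE0-D3(BJ)/def2-SVP//B3LYP-D3(BJ)/def2-SVP the barrier, counted from the separated molecules, falls by 1.8 kcal/mol; both barriers are in electronic energy in the gas phase. Its companion level with the other basis set comes next: from B3LYP-D3(BJ)/def2-SVP to PBE0-D3(BJ)/def2-TZVP//B3LYP-D3(BJ)/def2-SVP the barrier, counted from the separated molecules, rises by 1.6 kcal/mol; both barriers are in electronic energy in the gas phase. The last level has a functional and a basis set of its own: from B3LYP-D3(BJ)/def2-SVP to ωB97X-D/6-311+G(d,p)//B3LYP-D3(BJ)/def2-SVP the barrier, counted from the separated molecules, rises by 4.5 kcal/mol; both barriers are in electronic energy in the gas phase.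

And the barriers themselves? The starting figure is a barrier that comes to 3.0 kcal/mol in electronic energy above the separated molecules at B3LYP-D3(BJ)/def2-SVP in the gas phase. In the same order of levels, the calculation then gives a barrier that comes to 9.7 kcal/mol in electronic energy above the separated molecules at B3LYP/6-31G(d)//B3LYP-D3(BJ)/def2-SVP in the gas phase.

The next level comes with two starting points.

You have a barrier that comes to 1.2 kcal/mol in electronic energy above the separated molecules at PBE0-D3(BJ)/def2-SVP//B3LYP-D3(BJ)/def2-SVP in the gas phase, and beside it a barrier that comes to 9.2 kcal/mol in electronic energy above the complex of the two partners at PBE0-D3(BJ)/def2-SVP//B3LYP-D3(BJ)/def2-SVP in the gas phase. Keep basis-set superposition in mind: with a double-zeta basis, partners that sit close use each other's basis functions, so the complex and the saddle point both come out a few kcal/mol too low relative to the separated molecules.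

Now move on one basis set. The computed figure there is a barrier that comes to 4.6 kcal/mol in electronic energy above the separated molecules at PBE0-D3(BJ)/def2-TZVP//B3LYP-D3(BJ)/def2-SVP in the gas phase. Last in line stands a barrier that comes to 7.5 kcal/mol in electronic energy above the separated molecules at ωB97X-D/6-311+G(d,p)//B3LYP-D3(BJ)/def2-SVP in the gas phase.

What does the whole step come to, from the two reactants to the drawn product? Start again with a -61.9 kcal/mol reaction energy in electronic energy between the separate, relaxed molecules of the two sides at B3LYP-D3(BJ)/def2-SVP in the gas phase. Then come a -54.3 kcal/mol reaction energy in electronic energy between the separate, relaxed molecules of the two sides at B3LYP/6-31G(d)//B3LYP-D3(BJ)/def2-SVP in the gas phase and a -71.3 kcal/mol reaction energy in electronic energy between the separate, relaxed molecules of the two sides at PBE0-D3(BJ)/def2-SVP//B3LYP-D3(BJ)/def2-SVP in the gas phase. The line closes with a -63.2 kcal/mol reaction energy in electronic energy between the separate, relaxed molecules of the two sides at PBE0-D3(BJ)/def2-TZVP//B3LYP-D3(BJ)/def2-SVP in the gas phase and a -61.0 kcal/mol reaction energy in electronic energy between the separate, relaxed molecules of the two sides at ωB97X-D/6-311+G(d,p)//B3LYP-D3(BJ)/def2-SVP in the gas phase.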